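The bonds to be made and broken are read by their atom labels from the reaction `O=[C:2]=[CH2:7].CC(C(C)C)=[C:3]=[O:8]>>C/C(C(C)C)=[C:3]1/[CH2:7][C:2](=O)[O:8]1`. As drawn, from left to right, this step is a [2+2] cycloaddition of two ketenes to a 4-alkylidene beta-lactone (the diketene type). Two bonds form, C7-C3 and C2-O8. C7-C2 drops to a single bond, and C3-O8 drops to a single bond; each is a double bond in its ketene, and neither pair of atoms comes apart. The left side holds two ketenes. One is the parent ketene `[CH2:7]=[C:2]=O`: its methylene carbon C7 carries two hydrogens and is double-bonded to C2, which is double-bonded in turn to an unlabelled oxygen. The other is `CC(=[C:3]=[O:8])C(C)C`: its central carbon C3 is double-bonded to O8 and, on its other side, to a carbon that bears a methyl group and an isopropyl group. The right side holds one molecule, `C/C(=[C:3]1/[CH2:7][C:2](=O)[O:8]1)C(C)C`, built on a four-membered ring. In that ring, C7 is the methylene member between C3 and C2, and O8 is the oxygen between C2 and C3. C2 bears the unlabelled oxygen as a carbonyl group, and C3 bears the alkylidene double bond outside the ring. The comparison is of electronic energies in the gas phase; reaction energies are differences between the separate, relaxed molecules of the two sides; the two levels differ in how the energy is computed, not in the structures: the geometries are those of B3LYP-D3(BJ)/def2-SVP. From M06-2X/def2-TZVP to ωB97M-V/def2-TZVP this step's reaction energy goes from -29.4 kcal/mol to -30.9 kcal/mol: the reaction energy shifts by -1.5 kcal/mol. In this class, with 134 steps counted, shifts run from -2.5 kcal/mol to -1.3 kcal/mol in eight cases of ten, with a median of -1.9 kcal/mol; among those counted, this step lies inside that span. On a further step of the class, take 1.9 kcal/mol off the value at M06-2X/def2-TZVP, and the result estimates that step's reaction energy at ωB97M-V/def2-TZVP; 0.6 kcal/mol is the margin (how far that span reaches from its median); the margin tells how well the one level can stand in for the other in this class, not how accurate either is. On this step: -29.4 kcal/mol less 1.9 kcal/mol gives -31.3 kcal/mol, where ωB97M-V/def2-TZVP gives -30.9 kcal/mol, 0.4 kcal/mol away, inside the margin.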